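Looking at the two structures on the board, the forecaster thought of a cycloaddition in which a four-atom unit meets a two-atom unit. Let us name things before we follow that thought: partner A is `[O:10]=[C:7]=[CH:5][C:1](=[O:8])Br`, which bears C1, C5, C7, O8 and O10, and partner B is `[O:6]=[C:3]1CCC1`, which bears C3 and O6. As drawn, the four-atom unit runs from O8 through C1 and C5 to C7, and the two-atom unit is the carbonyl group C3-O6. O8-C3 forms and C7-O6 forms, so a six-membered ring closes, and it shares one carbon with the four-membered ring that was already there.

The forecaster reasoned that C7 should be the most electrophilic site of the pair, since it stands between a cumulated oxygen and a carbon that carries the acyl bromide. It reasoned that the lone pair of O6 would find C7 very receptive, so that C7-O6 should run ahead of the other new bond. The forecaster pictured that bond roughly midway between a nonbonded contact and a single bond at the saddle point. For O8-C3 the forecaster argued that the acyl oxygen would be a weak nucleophile toward the ketone carbon, so that this contact should still be long there. The forecaster judged the ketene to be a reactive cumulene and expected the step to release energy. From that the forecaster inferred a saddle point that would come early on the path, reached over a small climb.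

Now we turn to the optimised saddle point, and we start with geometry. For the bond at the ketene carbon we find C7-O6 measuring 1.68 Å at the transition state. The forecast of 1.80 Å for C7-O6 came out 0.12 Å too long, which counts as a hit. The other contact is next on the board: the structure has O8-C3 measuring 2.18 Å. On that distance, the forecast of 2.45 Å for O8-C3 came out 0.27 Å too long.

How far along are the two bonds in electronic terms? A word on definitions: the bond orders are of Wiberg's kind, in the IAO basis and the charges are IAO charges, at B3LYP-D3(BJ)/def2-SVP. With that settled, C7-O6 has made 53% of its change in bond order at the transition state, and O8-C3 has made 19% of its change in bond order. We can also write that on average the two forming bonds stand at 36% of their change in bond order. As to where the saddle point lies on the path, the blind forecast that the transition state would be early holds: the saddle point is early.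

What remains is the height. Our convention: energies are given in electronic energy at B3LYP-D3(BJ)/def2-TZVP//B3LYP-D3(BJ)/def2-SVP in the gas phase, unless something else is named, and a barrier is counted from the separated molecules. The whole step comes out with a -11.1 kcal/mol reaction energy in electronic energy between the separate, relaxed molecules of the two sides at B3LYP-D3(BJ)/def2-TZVP//B3LYP-D3(BJ)/def2-SVP in the gas phase. The climb to the saddle point is a 4.0 kcal/mol barrier in electronic energy above the separated molecules at B3LYP-D3(BJ)/def2-TZVP//B3LYP-D3(BJ)/def2-SVP in the gas phase. Against this number, the blind forecast of 11.0 kcal/mol for the barrier in electronic energy above the separated molecules at B3LYP-D3(BJ)/def2-TZVP//B3LYP-D3(BJ)/def2-SVP in the gas phase came out 7.0 kcal/mol too high. B3LYP-D3(BJ)/def2-TZVP puts this step's reaction energy too high: on the same geometries ωB97M-V/def2-TZVP gives -19.4 kcal/mol.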